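A: Take the drawn reactants, `[CH:3]1=[CH:9][C@@H:2]2O[C@H:4]1[CH:8]=[C:6]2c1ccccn1` and `[CH:3]1=[CH:9][C@@H:2]2O[C@H:4]1[CH:8]=[C:6]2c1ccoc1`. Each has an oxygen bridge between C2 and C4 and two carbon bridges, one with the double bond C3-C9, the other with the double bond C6-C8. The varied group stands on C6: 2-pyridyl in one member, 3-furyl in the other.

B: Does C6 sit on a bond that breaks?

A: It sits next to one. C2-C9 and C4-C3 break, and C6 is joined to C2. C3-C9 leaves as acetylene, `C#C`, and the remaining ring atoms become a furan that carries the group, as in `c1ccc(-c2ccoc2)nc1`.

B: And the bonds around C6 itself?

A: As drawn, C2-C6 rises to a double bond and C6-C8 drops to a single bond, while C8-C4 rises to a double bond.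

B: What about the group's own ring?

A: In the 2-pyridyl group the ring nitrogen stands next to the attachment carbon. In the 3-furyl group a ring carbon stands between the attachment carbon and the oxygen.

B: What would one expect from that?

A: The forecaster reasoned that the double bond on C6 would already be merging into the developing furan at the transition state. It reasoned that conjugation with the group should strengthen there. The forecaster argued that a group accepting electron density from that ring should stabilise the transition state more than a donor would. The 2-pyridyl group was thought to be a pi-acceptor through its nitrogen. The 3-furyl group was thought to be a donor that would give less net stabilisation. The forecaster expected the 2-pyridyl member to have the lower barrier, and it guessed a figure for the gap.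

B: Which barrier goes with which member?

A: Unless something else is named, an energy here is an electronic energy at ωB97M-V/def2-TZVP on geometries from B3LYP-D3(BJ)/def2-SVP in the gas phase, and a barrier is counted from the reactant at its lowest located minimum. As to the order of the two barriers, the blind forecast that the 2-pyridyl member would have the lower barrier holds: the barrier in electronic energy above the reactant at its lowest located minimum at ωB97M-V/def2-TZVP//B3LYP-D3(BJ)/def2-SVP in the gas phase for the 3-furyl member, 42.9 kcal/mol, is higher than that for the 2-pyridyl member, 41.5 kcal/mol. The blind forecast of 1.2 kcal/mol for the gap by which the 2-pyridyl member would lie below the other, both barriers taken in electronic energy above the reactant at its lowest located minimum at ωB97M-V/def2-TZVP//B3LYP-D3(BJ)/def2-SVP in the gas phase, came out 0.2 kcal/mol too small, which counts as a hit.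

B: And from one member to the other?

A: The barrier in electronic energy above the reactant at its lowest located minimum at ωB97M-V/def2-TZVP//B3LYP-D3(BJ)/def2-SVP in the gas phase of the 3-furyl member lies 1.4 kcal/mol above that of the 2-pyridyl member.

B: Now the transition states. What do the two breaking bonds show there?

A: Bond orders are Wiberg bond orders in the IAO basis, at B3LYP-D3(BJ)/def2-SVP. The two members are about the same in the mean share of their change in bond order that the two breaking bonds have made, the share of its change in bond order that C2-C9 has made, the share of its change in bond order that C4-C3 has made and the synchronicity, all at the transition state.

B: Where on the path does each saddle point lie?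

A: The transition state is central in both members.

B: Where does the step end?

A: At acetylene and the substituted furan. The reaction energy in electronic energy between the separate, relaxed molecules of the two sides at ωB97M-V/def2-TZVP//B3LYP-D3(BJ)/def2-SVP in the gas phase for the 2-pyridyl member, 16.4 kcal/mol, and that for the 3-furyl member, 17.1 kcal/mol, are about the same.

B: One more look at the barriers, on the level used for the geometries.

A: The barrier in electronic energy above the reactant at its lowest located minimum at B3LYP-D3(BJ)/def2-SVP in the gas phase for the 2-pyridyl member, 36.6 kcal/mol, is lower than that for the 3-furyl member, 38.1 kcal/mol.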